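`CCc1cc[c:2]([N:1]=[N+:3]=[N-:8])[n:7]c1`

The one bond to be made is N7-N8, and none has to be broken, in `CCc1cc[c:2]([N:1]=[N+:3]=[N-:8])[n:7]c1>>CCc1cc[c:2]2[n:1][n:3][n:8][n:7]2c1`. The step drawn here, read from left to right, is an azide-tetrazole ring closure. The reactant, `CCc1cc[c:2]([N:1]=[N+:3]=[N-:8])[n:7]c1`, is a pyridine: a six-membered ring in which the ring nitrogen N7 stands next to C2. C2 carries the azide group, a chain of three nitrogens in the order N1, N3, N8, with N1 bonded to C2. The chain has a formal positive charge on N3 and a formal negative charge on the terminal atom N8, whose sole neighbour is N3. The product, `CCc1cc[c:2]2[n:1][n:3][n:8][n:7]2c1`, is a neutral bicycle with no formal charges as drawn. Its new bond closes a five-membered tetrazole ring of four nitrogens and one carbon: C2, N1, N3, N8 and N7. This ring shares C2 and N7 with the six-membered ring. N7 has two ring neighbours in the reactant and three in the product, and N8 has two neighbours in the product. C2-N1, a single bond in the azide, gains double-bond character. The ethyl group stands on the ring carbon opposite C2. The energies are electronic, in the gas phase; the geometries come from B3LYP-D3(BJ)/def2-SVP and stay the same at both levels; a reaction energy is the difference between the reactant and the product, each at its lowest located minimum. From B3LYP/def2-SVP to B3LYP-D3(BJ)/def2-SVP this step's reaction energy goes from 1.6 kcal/mol to 0.8 kcal/mol; that is a shift of -0.8 kcal/mol. Within the class, over 401 counted steps, shifts run from -1.2 kcal/mol to -0.3 kcal/mol in eight cases of ten, with a median of -0.8 kcal/mol; this step is among those counted and lies inside that span. With a further step of this class in hand, take 0.8 kcal/mol off its reaction energy at B3LYP/def2-SVP to estimate the one at B3LYP-D3(BJ)/def2-SVP, allowing 0.5 kcal/mol, that span's farthest reach from its median; the margin tells how well the one level can stand in for the other in this class, not how accurate either is. On this step 1.6 kcal/mol less 0.8 kcal/mol gives 0.8 kcal/mol, which is the value computed at B3LYP-D3(BJ)/def2-SVP to the tenth. This step's reaction energy is better taken from ωB97M-V/def2-TZVP, which on the same geometries gives -5.2 kcal/mol. In electronic energy the step is therefore downhill, not uphill.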